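The ring in which the bonds change has five atoms, and the drawn reaction shows where each one comes from: `Cl[C:3]#[N+:4][O-:6].FC(F)(F)/[N:2]=[CH:9]/c1ccccc1>>FC(F)(F)[N:2]1[C:3](Cl)=[N:4][O:6][C@@H:9]1c1ccccc1`. C3, N4 and O6 belong to the chlorinated partner, while N2 and C9 belong to the imine that carries the trifluoromethyl group and the phenyl ring. Two bonds form, C3-N2 and O6-C9, while N2-C9 drops to a single bond and C3-N4 drops from a triple to a double bond. The step drawn here, read from left to right, is a 1,3-dipolar cycloaddition of a nitrile oxide to an imine.

Anyone planning this reaction wants one figure for how hard the step is, yet a single saddle point can be quoted in several ways. Which kind of energy is being quoted? Where does the count start? How far apart do the answers lie?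

Unless something else is named, an energy here is an electronic energy at ωB97M-V/def2-TZVP on geometries from B3LYP-D3(BJ)/def2-SVP in the gas phase, and a barrier is counted from the separated molecules. Counted that way, the step has a barrier in electronic energy above the separated molecules at ωB97M-V/def2-TZVP//B3LYP-D3(BJ)/def2-SVP in the gas phase that comes to 8.0 kcal/mol. That is the bare figure for motionless nuclei, and the next kinds of energy bring vibration into the count. With zero-point energy included, the calculation has a barrier in electronic energy with zero-point energy above the separated molecules at ωB97M-V/def2-TZVP//B3LYP-D3(BJ)/def2-SVP in the gas phase that comes to 8.5 kcal/mol. Enthalpy is the next entry, and there the step shows a barrier in enthalpy above the separated molecules at ωB97M-V/def2-TZVP//B3LYP-D3(BJ)/def2-SVP in the gas phase that comes to 7.6 kcal/mol.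

The free energy of activation is the Gibbs energy difference between the transition state and the starting point, the quantity a rate constant is tied to. In its harmonic form the step carries a barrier in free energy (harmonic, 1 atm) above the separated molecules at ωB97M-V/def2-TZVP//B3LYP-D3(BJ)/def2-SVP in the gas phase that comes to 22.5 kcal/mol. Going from electronic energy to free energy (harmonic, 1 atm) at B3LYP-D3(BJ)/def2-SVP in the gas phase raises the barrier, counted from the separated molecules, by 14.5 kcal/mol. Low vibrational modes get their own treatment, and the step then carries a barrier in free energy (low modes after Grimme, 1 atm) above the separated molecules at ωB97M-V/def2-TZVP//B3LYP-D3(BJ)/def2-SVP in the gas phase that comes to 21.9 kcal/mol. The standard state is the last switch to turn, and the harmonic treatment now shows a barrier in free energy (harmonic, 1 M) above the separated molecules at ωB97M-V/def2-TZVP//B3LYP-D3(BJ)/def2-SVP in the gas phase that comes to 20.6 kcal/mol. With the low modes after Grimme, the same standard state gives a barrier in free energy (low modes after Grimme, 1 M) above the separated molecules at ωB97M-V/def2-TZVP//B3LYP-D3(BJ)/def2-SVP in the gas phase that comes to 20.0 kcal/mol.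

Every barrier so far starts from the separated molecules. The count can also start elsewhere, and the step then has a barrier in electronic energy above the complex of the two partners at ωB97M-V/def2-TZVP//B3LYP-D3(BJ)/def2-SVP in the gas phase that comes to 14.1 kcal/mol. From the same complex, the free-energy count shows a barrier in free energy (low modes after Grimme, 1 atm) above the complex of the two partners at ωB97M-V/def2-TZVP//B3LYP-D3(BJ)/def2-SVP in the gas phase that comes to 16.0 kcal/mol.

How far apart do the two zeros lie? Counted from the complex of the two partners the barrier in electronic energy at B3LYP-D3(BJ)/def2-SVP in the gas phase is 7.9 kcal/mol higher than counted from the separated molecules. Keep basis-set superposition in mind: with a double-zeta basis, partners that sit close use each other's basis functions, so the complex and the saddle point both come out a few kcal/mol too low relative to the separated molecules.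

Where does the step lead once the ring is closed? The path shows a reaction energy of -31.4 kcal/mol in electronic energy between the minima at the two ends of the path at B3LYP-D3(BJ)/def2-SVP in the gas phase. The step has a reaction energy of -40.2 kcal/mol in electronic energy between the minima at the two ends of the path at ωB97M-V/def2-TZVP//B3LYP-D3(BJ)/def2-SVP in the gas phase.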